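`[H]/N=[C:1]1\CC(=O)[C:9]1(C)[CH:4]=[C:3]=O`

The forecaster thought at once of a shift of C1 from C9 to C3, with the small ring expected to open into a larger one. The drawn structures set the frame. The reactant `[H]/N=[C:1]1\CC(=O)[C:9]1(C)[CH:4]=[C:3]=O` holds a ring of four atoms: C1, which bears the exocyclic imine nitrogen, a methylene carbon, a carbonyl carbon and C9. C9 also carries a methyl group and the side chain made of C4 and C3, and C3 is doubly bonded both to C4 and to an oxygen atom. In the product `[H]/N=[C:1]1\CC(=O)[C:9](C)=[CH:4][C:3]1=O` the ring has six atoms: C1, the methylene carbon, the carbonyl carbon, C9, C4 and C3. Between the two pictures C1-C9 breaks and C3-C1 forms. C3-C4 drops to a single bond, and C9-C4 rises to a double bond. The reacting atoms C1, C9, C4 and C3 make up a ring of four atoms at the transition state.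

The forecaster reasoned that the product would profit from the opening of the small ring, from a conjugated six-membered core and from the change of the cumulated side chain into an ordinary ketone. It reasoned that C3 could accept the migrating carbon without much distortion. The forecaster argued that the imine group would stabilise the partly detached C1, and that the methyl group would support the developing double bond at C9. The release of energy was expected to begin as soon as C1-C9 stretched, so the transition state should look like the reactant. The breaking bond was therefore expected to be only somewhat stretched, and the forming bond was expected to be the longer of the two. The forecaster concluded that the climb would be an easy one for a shift of this kind.

The geometry comes next. At the saddle point the calculation gives lengths of 2.16 Å for C1-C9 and 2.10 Å for C3-C1 at the transition state. The forecast that the forming bond would be the longer of the two does not hold. On the electronic side, charges are IAO charges and bond orders are Wiberg bond orders in the IAO basis, at B3LYP-D3(BJ)/def2-SVP on the data set's geometries. The calculation gives C1-C9 with a bond order of 0.38 at the transition state and C3-C1 with a bond order of 0.32. The two bonds of the side chain appear as C3-C4 with a bond order of 1.46 and C9-C4 with a bond order of 1.21. On how far each changing bond has come: C1-C9 has made 59% of its change in bond order, and C3-C1 has made 35% of its change in bond order. As a mean, the two forming and breaking bonds have made 47% of their change in bond order on average. The charges on the migrating carbon and on its new partner come out as 0.09 e on C1 and 0.38 e on C3.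

The question of height needs a convention: what follows is electronic energy at B3LYP-D3/TZVP in the gas phase wherever nothing else is named, with each barrier counted from the reactant as the data set optimised it on its own. Bond orders and charges are ours, at B3LYP-D3(BJ)/def2-SVP on the geometries of the RGD1 data set; the energies are that set's own, at B3LYP-D3/TZVP; the set assigned the saddle point to this reaction with a trained classifier, and it reports no path followed from it at a DFT level. The data set lists this step in the opposite direction: the side told here as the reactant is the one that it lists as the product, and the barrier told here is counted from the data set's own energies of the saddle point and of that side. For the shift of C1 the calculation gives a 50.9 kcal/mol barrier in electronic energy at B3LYP-D3/TZVP in the gas phase (above the reactant as the data set optimised it on its own). The balance between the two sides is a reaction energy of -28.5 kcal/mol in electronic energy at B3LYP-D3/TZVP in the gas phase (between the molecules of the two sides, each as the data set optimised it on its own). For the way back the calculation gives a reverse barrier of 79.5 kcal/mol in electronic energy at B3LYP-D3/TZVP in the gas phase (above the product as the data set optimised it on its own).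

The verdicts can now be set beside these values, item by item. On the height of the climb: the blind forecast of 22.0 kcal/mol for the barrier in electronic energy at B3LYP-D3/TZVP in the gas phase (above the reactant as the data set optimised it on its own) came out 28.9 kcal/mol too low. On the character of the saddle point: the blind forecast that the transition state would be early does not hold: this is a central transition state. On the breaking bond: the blind forecast of 1.95 Å for C1-C9 at the transition state came out 0.21 Å too short. On the forming bond: the forecast of 2.20 Å for C3-C1 came out 0.10 Å too long, which counts as a hit.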